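As drawn in `C[C:6](=[O:1])[N:3](c1ccco1)[Si:2](C)(C)C>>C/[C:6]([O:1][Si:2](C)(C)C)=[N:3]\c1ccco1`, N3 carries three groups: a trimethylsilyl group through Si2, a furan ring through the ring carbon next to the ring oxygen, and an acetyl group through C6. The reactant is an amide whose nitrogen bears no hydrogen. C6 holds a methyl group beside N3 and the doubly bonded O1, and O1 has no further bond. The three atoms N3, C6 and O1 form a chain, with Si2 on N3 at one end and O1 free of any group at the other. In the step the silyl group changes ends of that chain: the Si2-N3 bond breaks and the new Si2-O1 bond forms. Within the chain, C6-O1 drops to a single bond and N3-C6 rises to a double bond. The product is a silyl imidate in which O1 now bears Si2 and C6, while N3, doubly bonded to C6, now bears the furan ring as its one other group. 31 reactions that we have computed ourselves make up a card (a summary in numbers, counted over reactions of one class) of this reaction's class: each is, as drawn, a 1,3-shift of a silyl group from nitrogen to oxygen; without exception they start from a carboxamide with a silyl group on nitrogen; each holds 12 to 18 non-hydrogen atoms in all. Measured from the minimum at the reactant end of the path, every barrier here is an electronic energy at ωB97M-V/def2-TZVP//B3LYP-D3(BJ)/def2-SVP in the gas phase. The card's median barrier is 18.5 kcal/mol, and eight of ten of its barriers lie between 12.9 kcal/mol and 20.1 kcal/mol. On its own members, one left out at a time, the card's estimate errs by 2.6 kcal/mol on the mean and stays within two kcal/mol for 55% of them. The other members' median gives this reaction 18.5 kcal/mol. 17.7 kcal/mol is the barrier from this reaction's own calculation. That lies inside the span of the card's middle eight tenths. The estimate came out 0.8 kcal/mol too high, a miss smaller than the card's mean error of 2.6 kcal/mol. At the saddle point, for Si2-O1 the card's middle eight tenths run from 1.99 Å to 2.06 Å, the card's estimate is 2.04 Å, the calculated length 2.03 Å; for Si2-N3 the card's middle eight tenths run from 2.02 Å to 2.11 Å, the card's estimate is 2.09 Å, the calculated length 2.06 Å.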